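Problem as set: take `[H]/N=C(C#C)/C=[CH:5]\[C:3](=O)[NH2:9]>>O=[C:3]=[NH:9].[H]/N=C(\C#C)C=[CH2:5]`, in which an amide gives up its carbonyl carbon and nitrogen as one small product and leaves a vinyl imine as the other. How high is the barrier above the reactant, and what are the lengths of C5-H9, N9-H9 and C3-C5 at the transition state? The convention for the answer comes next. The RGD1 data set gives the saddle point and the energies: electronic energies at B3LYP-D3/TZVP in the gas phase, each side as the set optimised it, each molecule on its own. Ours, on the set's geometries, are the bond orders (Wiberg, IAO basis) and the IAO charges, at B3LYP-D3(BJ)/def2-SVP. The set assigned the saddle point to this reaction with a trained classifier, and it reports no path followed from it at a DFT level.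

Solution. Reading the structures: in the reactant `[H]/N=C(C#C)/C=[CH:5]\[C:3](=O)[NH2:9]`, C3 is bonded to C5, to oxygen and to N9, and H9 sits on N9. In the products, the former H9 sits on C5, and C3 keeps only oxygen and N9. So C5-H9 forms, while N9-H9 and C3-C5 break. The reacting atoms C5, C3, N9 and H9 make a ring of four atoms at the transition state.

What would one expect without a computer? The forecaster reasoned that a hydrogen shift over so small a ring would have poor orbital overlap, which should make the barrier high. It thought that carbanion-like character on the unsaturated C5 would be tolerated to some degree, and that the lone pair on N9 would push toward C3 and ease the cleavage of C3-C5. The forecaster argued that C3-C5 could stretch only so much, because the hydrogen would have to bridge N9 and C5. The forming C5-H9 was expected to be clearly longer than a normal bond of its kind.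

Now the energies. For this step the data set has a 71.9 kcal/mol barrier above the reactant. On that height: the blind forecast of 74.0 kcal/mol for the barrier lies 2.1 kcal/mol over the calculated value. The two sides differ by a reaction energy that comes to 10.0 kcal/mol. For the way back there is a 61.9 kcal/mol reverse barrier above the separate products.

Next the geometry of the four-atom ring. The optimised saddle point shows 1.26 Å for C5-H9 and 1.48 Å for N9-H9 and 1.73 Å for C3-C5 at the transition state. The forecast of 1.42 Å for C5-H9 is 0.16 Å longer than the calculated value. For the carbon-carbon bond, the forecast of 1.85 Å for C3-C5 is 0.12 Å longer than the calculated value and counts as a hit.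

How far has each bond changed in that picture? By bond order, C5-H9 has made 53% of its change in bond order, and C3-C5 has made 35% of its change in bond order. For the bond from nitrogen to hydrogen, N9-H9 has made 68% of its change in bond order. Note to self on the bond that stays: the calculation finds a bond order of 1.51 for C3-N9.

Answer: a barrier of 71.9 kcal/mol above the reactant at B3LYP-D3/TZVP; C5-H9 at 1.26 Å and N9-H9 at 1.48 Å and C3-C5 at 1.73 Å at the transition state.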